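Which bonds have to be made and broken in `CC(=O)OC[C:10](=[O:5])[CH:9]=[C:1]=[O:6].C1C[C:8](=[O:2])C1>>CC(=O)OC[C:10]1=[CH:9][C:1](=[O:6])[O:2][C:8]2(CCC2)[O:5]1`?

The step drawn here, read from left to right, is a [4+2] cycloaddition of an alpha-oxoketene with a carbonyl compound to a 1,3-dioxin-4-one.

Two bonds are new on the product side: O5-C8 and C1-O2. No bond breaks outright. C8-O2 drops to a single bond. O5-C10 drops to a single bond. C9-C1 drops to a single bond. C10-C9 rises to a double bond.

What do these atoms belong to on the reactant side? The alpha-oxoketene `CC(=O)OC[C:10](=[O:5])[CH:9]=[C:1]=[O:6]` has its ketene unit at the end of a chain, where C1 is doubly bonded to both O6 and C9. C9 carries one hydrogen and is singly bonded to C10, a ketone carbon whose oxygen is O5. On its other side, C10 carries an acetoxymethyl group, a methylene group joined through oxygen to an acetyl group.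

And the partner? It is cyclobutanone, `[O:2]=[C:8]1CCC1`, a ketone with its carbonyl group on a four-membered ring. Its carbonyl carbon is C8 and its oxygen is O2.

What stands on the product side? The single molecule `CC(=O)OC[C:10]1=[CH:9][C:1](=[O:6])[O:2][C:8]2(CCC2)[O:5]1` contains a new ring of six atoms. Starting from C10, the ring runs through C9, C1, O2, C8 and O5. C1 is a carbonyl carbon, carrying O6 as its carbonyl oxygen and O2 as a ring oxygen. C8 carries O2, O5 and two methylene groups of the cyclobutane ring, which makes it a spiro centre.

Each reaction energy is taken between the separate, relaxed molecules of the two sides; electronic energies in the gas phase are used throughout; both levels are run on one set of geometries, from B3LYP-D3(BJ)/def2-SVP.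

From M06-2X/def2-TZVP to ωB97M-V/def2-TZVP this step's reaction energy goes from -30.3 kcal/mol to -28.8 kcal/mol; the shift is +1.5 kcal/mol.

Among the 473 steps counted for this class, the same change of level shifts the reaction energy by +1.9 kcal/mol in the median, by +1.2 kcal/mol to +2.5 kcal/mol in eight of ten; this step is among those counted and lies inside that span.

Given a further step of the class, the estimate of the reaction energy at ωB97M-V/def2-TZVP is the value at M06-2X/def2-TZVP plus 1.9 kcal/mol; 0.7 kcal/mol is the margin (how far that span reaches from its median); what the margin covers is the shift's spread among the counted steps, not the error of either level.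

This step by the rule: -30.3 kcal/mol plus 1.9 kcal/mol comes to -28.4 kcal/mol; at ωB97M-V/def2-TZVP the calculation gives -28.8 kcal/mol, 0.4 kcal/mol away, inside the margin.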